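Question: for the step `COC(=O)[c:1]1nc[cH:6][n:2][n:8]1.[CH:7]#[CH:5]>>COC(=O)[c:1]1nc[cH:6][cH:5][cH:7]1.[N:2]#[N:8]`, which bonds change, how far have they come at the transition state, and how high is the barrier?

Partner A is `COC(=O)[c:1]1nc[cH:6][n:2][n:8]1`, which bears C1, N2, C6 and N8, and partner B is `[CH:7]#[CH:5]`, which bears C5 and C7. The frontier orbitals open the answer, with the HOMO of partner A at -6.7 eV at B3LYP-D3(BJ)/def2-SVP and the LUMO of partner A at -2.5 eV at B3LYP-D3(BJ)/def2-SVP. Beside them stand the HOMO of partner B at -8.0 eV at B3LYP-D3(BJ)/def2-SVP and the LUMO of partner B at 1.0 eV at B3LYP-D3(BJ)/def2-SVP. Which pairing of filled and empty orbital lies closer in energy? The gap from the HOMO of partner B to the LUMO of partner A at B3LYP-D3(BJ)/def2-SVP, 5.5 eV, is smaller than the gap from the HOMO of partner A to the LUMO of partner B at B3LYP-D3(BJ)/def2-SVP, 7.7 eV.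

Now the drawn structures. Partner A is a six-membered ring with three nitrogen atoms. The ester group stands on C1. On one side of the ring, C1 and C6 are separated by N8 and N2, which are bonded to each other. C7 and C5 are the two carbons of the triple bond of partner B. C1-C7 and C6-C5 form, C1-N8 and N2-C6 break, and N8 and N2 leave as dinitrogen. The product ring has one nitrogen atom and keeps the ester group on C1.

As drawn, from left to right, this step is a Diels-Alder reaction of a triazine or pyridazine with an alkyne in which dinitrogen leaves in the same kinetic step. From the saddle point the path followed at this level leads down to the aromatic ring and dinitrogen and passes the bicyclic adduct's geometry without stopping at a minimum.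

Do the two new bonds grow in step, and do the two old ones give way in step? Do the new bonds move before the old ones? The ring bonds begin with a C1-N8 distance of 1.34 Å at the reactant end of the path and an N2-C6 distance of 1.33 Å. The optimised saddle point has C1-C7 at 2.18 Å and C6-C5 at 2.14 Å and C1-N8 at 1.39 Å and N2-C6 at 1.38 Å at the transition state.

Bond orders are Wiberg bond orders in the IAO basis and charges are IAO charges, at B3LYP-D3(BJ)/def2-SVP. The new bonds stand at C1-C7 with a bond order of 0.33 at the transition state and C6-C5 with a bond order of 0.36. The old ring bonds keep C1-N8 with a bond order of 1.21 and N2-C6 with a bond order of 1.25. How far along is the whole change? On average the four forming and breaking bonds stand at 20% of their change in bond order, and the transition state is early. In the sequence of events, along the path C6-C5 and C1-C7 change together, and along the path C1-N8 and N2-C6 change together. Across the two pairs, along the path C1-C7 changes before C1-N8, and along the path N2-C6 lags behind C6-C5. The path runs in two stages through a single transition state, with no minimum between them.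

Which partner gives electrons? Partner B has given up 0.08 e of charge at the transition state, and partner A has taken up 0.08 e of charge at the transition state.

What does it cost to bend each partner into shape? What follows is free energy (harmonic, 1 M) at B3LYP-D3(BJ)/def2-TZVP on geometries from B3LYP-D3(BJ)/def2-SVP in the gas phase wherever nothing else is named, with each barrier counted from the complex of the two partners. For the bending itself, the electronic distortion energy of partner B at B3LYP-D3(BJ)/def2-SVP in the gas phase, 9.4 kcal/mol, is smaller than that of partner A, 24.3 kcal/mol. Against this cost stands an electronic interaction energy of -16.0 kcal/mol between the two distorted partners at the transition state at B3LYP-D3(BJ)/def2-SVP in the gas phase.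

How high is the barrier? The calculation gives a barrier of 28.1 kcal/mol in free energy (harmonic, 1 M) above the complex of the two partners at B3LYP-D3(BJ)/def2-TZVP//B3LYP-D3(BJ)/def2-SVP in the gas phase. And where does the step end? The path closes with a reaction energy in free energy (harmonic, 1 M) between the minima at the two ends of the path at B3LYP-D3(BJ)/def2-TZVP//B3LYP-D3(BJ)/def2-SVP in the gas phase that comes to -103.1 kcal/mol.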